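Start with what is drawn. The dipole `CC(=O)[C:8]#[N+:1][O-:5]` carries an acetyl group directly on C8, which is bonded to N1, and N1 bears the oxide oxygen O5. The alkene `N#CC[CH:4]=[CH2:6]` has an open methylene end, C6, while C4 carries a cyanomethyl group. In the product `CC(=O)[C:8]1=[N:1][O:5][CH2:6][C@H:4]1CC#N` a five-membered ring has closed. C8-C4 forms and O5-C6 forms, C8-N1 drops to a double bond, and C4-C6 drops to a single bond.

How high should the climb be? The forecaster reasoned that the acetyl group on the dipole carbon would make the dipole a stronger electrophile. It reasoned that the cyanomethyl group would make the alkene a slightly poorer donor. The two effects were expected to cancel in part, so the forecaster pictured a barrier close to that of a plain cycloaddition of this type with a monosubstituted alkene. For the reaction energy, the forecaster argued that two pi bonds would be traded for two new sigma bonds, that the charge-separated character of the dipole would be lost, and that a large release of energy should result. It thought that conjugation of the remaining carbon-nitrogen double bond with the acetyl group would add some stabilisation to the product.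

Before any energy is quoted, the convention: energies are given in electronic energy at ωB97M-V/def2-TZVP//B3LYP-D3(BJ)/def2-SVP in the gas phase, unless something else is named, and a barrier is counted from the separated molecules. For this saddle point, where the reacting atoms form a ring of five atoms, the calculation finds a barrier of 10.3 kcal/mol in electronic energy above the separated molecules at ωB97M-V/def2-TZVP//B3LYP-D3(BJ)/def2-SVP in the gas phase. On the height of the climb, the blind forecast of 13.0 kcal/mol for the barrier in electronic energy above the separated molecules at ωB97M-V/def2-TZVP//B3LYP-D3(BJ)/def2-SVP in the gas phase lies 2.7 kcal/mol over the calculated value. The ring closure comes with a reaction energy of -53.2 kcal/mol in electronic energy between the separate, relaxed molecules of the two sides at ωB97M-V/def2-TZVP//B3LYP-D3(BJ)/def2-SVP in the gas phase. The blind forecast of -48.0 kcal/mol for the reaction energy in electronic energy between the separate, relaxed molecules of the two sides at ωB97M-V/def2-TZVP//B3LYP-D3(BJ)/def2-SVP in the gas phase lies 5.2 kcal/mol over the calculated value.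

That one figure is only one way of quoting this saddle point. Keeping the structures fixed and changing the method, on the geometries optimised at B3LYP-D3(BJ)/def2-SVP, the saddle point's and those of the minima on both sides, the barrier in electronic energy above the separated molecules in the gas phase comes to 5.2 kcal/mol at B3LYP-D3(BJ)/def2-SVP, 10.8 kcal/mol at B3LYP/6-31G(d), 5.7 kcal/mol at PBE0-D3(BJ)/def2-SVP and 10.3 kcal/mol at ωB97M-V/def2-TZVP. Taken against the method that made the geometries, in electronic energy in the gas phase, the change from B3LYP-D3(BJ)/def2-SVP to B3LYP/6-31G(d)//B3LYP-D3(BJ)/def2-SVP raises the barrier, counted from the separated molecules, by 5.6 kcal/mol. For the other functional with the small basis, in electronic energy in the gas phase, the change from B3LYP-D3(BJ)/def2-SVP to PBE0-D3(BJ)/def2-SVP//B3LYP-D3(BJ)/def2-SVP moves the barrier, counted from the separated molecules, by 0.5 kcal/mol, which counts as about the same.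

Last comes the surrounding medium. With the polar solvent, going from the gas phase to a conductor-like polarizable continuum model of acetonitrile at B3LYP-D3(BJ)/def2-SVP, in electronic energy, raises the barrier, counted from the separated molecules, by 2.0 kcal/mol. In the second model of the same solvent, going from the gas phase to the SMD (solvation model based on density) continuum model of acetonitrile at B3LYP-D3(BJ)/def2-SVP, in electronic energy, raises the barrier, counted from the separated molecules, by 2.1 kcal/mol. For the hydrocarbon solvent, going from the gas phase to the SMD (solvation model based on density) continuum model of toluene at B3LYP-D3(BJ)/def2-SVP, in electronic energy, raises the barrier, counted from the separated molecules, by 1.9 kcal/mol.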